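`CC/[N:3]=[CH:1]/[CH:4]=[CH:6]\[O:9][Si:8](C)(C)C`

Look for N3-Si8 and O9-Si8 in this step, `CC/[N:3]=[CH:1]/[CH:4]=[CH:6]\[O:9][Si:8](C)(C)C>>CC[N:3](/[CH:1]=[CH:4]\[CH:6]=[O:9])[Si:8](C)(C)C`: which of the two bonds has to be made, and which has to be broken? The step drawn here, read from left to right, is a 1,5-shift of a silyl group from oxygen to nitrogen.

What do you have on the left? You have one open chain of five atoms, running from N3 through C1, C4 and C6 to O9. Its N3 end is an imine and its O9 end is a silyl enol ether. And on the right? You have one molecule again, now an enamine at the N3 end and an aldehyde at the O9 end.

Which bond is new on the product side? N3-Si8 is the new bond, and O9-Si8 is the one that is gone. What sits at the reacting atoms? Si8 bears three methyl groups, which makes the travelling group a trimethylsilyl group, and N3 bears an ethyl group.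

What happens along the chain between N3 and O9? Read the drawing from the nitrogen end. N3-C1 drops to a single bond, C1-C4 rises to a double bond, C4-C6 drops to a single bond, and C6-O9 rises to a double bond. How are the carbon-carbon double bonds drawn? On the left, C1 and O9 stand cis across C4-C6; on the right, N3 and C6 stand cis across C1-C4.

Both reaction energies are taken between the reactant and the product, each at its lowest located minimum, the reactant side's energy being taken off the product side's; throughout this class one molecule becomes another; geometries, harmonic frequencies and energies are all computed at B3LYP-D3(BJ)/def2-SVP in the gas phase; free energies are for ideal gases at 298.15 K, each species at 1 atm. The correction of this step is +4.1 kcal/mol: its reaction energy is 0.3 kcal/mol in electronic energy and 4.4 kcal/mol in free energy. Of this correction +0.6 kcal/mol is zero-point energy and thermal enthalpy and +3.5 kcal/mol the entropy term. Across all classes, over 14,077 computed steps in which one molecule becomes another (none larger than 26 non-hydrogen atoms), the corrections have their median at 0.0 kcal/mol; -1.7 kcal/mol to +2.8 kcal/mol holds four in five; without a class to go by, the estimate is the electronic reaction energy itself, give or take 2.8 kcal/mol. Set apart as this class, 66 counted steps show a median correction of +1.4 kcal/mol, with +0.3 kcal/mol to +2.5 kcal/mol for four in five; the step told here stands over that range. On a further step of the class the estimate of the reaction energy in free energy is its electronic reaction energy plus 1.4 kcal/mol, give or take 1.1 kcal/mol, as far as that range reaches from the median; what the margin covers is the correction's spread, not the error of a reaction energy. Worked on this step, the rule by the count of molecules keeps 0.3 kcal/mol; computed: 4.4 kcal/mol; 4.1 kcal/mol apart, outside the count's margin of 2.8 kcal/mol. Worked with the class's median, 0.3 kcal/mol plus 1.4 kcal/mol comes to 1.7 kcal/mol, 2.7 kcal/mol from the computed 4.4 kcal/mol, outside the class's margin of 1.1 kcal/mol; the nearer estimate is the class's.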